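`C/[N+:1]([O-:2])=[CH:9]/C1CC1.N#CC[C:6]#[CH:3]>>C[N:1]1[O:2][C:6](CC#N)=[CH:3][C@@H:9]1C1CC1`

`C/[N+:1]([O-:2])=[CH:9]/C1CC1.FC(F)[C:6]#[CH:3]>>C[N:1]1[O:2][C:6](C(F)F)=[CH:3][C@H:9]1C1CC1`

The two reactions drawn here belong to one class: read from left to right, each is a 1,3-dipolar cycloaddition of a nitrone to an alkyne.

The change between the two structures is one group on C6 of the alkyne: a cyanomethyl group in the cyanomethyl member, a difluoromethyl group in the difluoromethyl member. The nitrone is the same molecule in both reactions. Its N1 carries a methyl group and a formal positive charge, O2 carries a formal negative charge, and C9, doubly bonded to N1, carries a hydrogen and a cyclopropyl group. Each alkyne is terminal, with a hydrogen on C3 and a triple bond between C3 and C6. In both members two bonds form, C9-C3 and O2-C6, and no bond breaks as drawn. C9-N1 drops to a single bond, and C3-C6, a triple bond in the alkyne, stands as a double bond in the product. The changed group sits on C6, a reacting atom at one end of the new O2-C6 bond. Each product is a five-membered ring of N1, O2, C6, C3 and C9, which keeps the methyl group on N1 and the cyclopropyl group on C9.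

The kind of energy and the medium stay the same throughout: electronic energy, in the gas phase; the two barriers have one kind of zero: the separated molecules; the energies at both levels rest on the geometries optimised at B3LYP-D3(BJ)/def2-SVP; which barrier is the lower is said only for gaps over 1.0 kcal/mol.

At M06-2X/def2-TZVP the barrier is 11.5 kcal/mol for the cyanomethyl member and 10.4 kcal/mol for the difluoromethyl member; the gap is 1.1 kcal/mol, and the lower barrier is the difluoromethyl member's.

The barriers at ωB97M-V/def2-TZVP are 9.9 kcal/mol for the cyanomethyl member and 9.0 kcal/mol for the difluoromethyl member: the two lie 0.9 kcal/mol apart, too close to call.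

The change from M06-2X/def2-TZVP to ωB97M-V/def2-TZVP moves the cyanomethyl member's barrier by -1.6 kcal/mol and the difluoromethyl member's by -1.4 kcal/mol; the gap between the two, counted as the difluoromethyl member's barrier less the cyanomethyl member's, changes from -1.1 kcal/mol to -0.9 kcal/mol, by 0.2 kcal/mol.

For the 292 pairs counted in this class, which 296 reactions make up, the same change of level moves a barrier by 1.2 kcal/mol in the median and a pair's gap by 0.2 kcal/mol, sizes without sign; eight of ten gaps move by 0.3 kcal/mol or less; the order that is called at M06-2X/def2-TZVP, in 196 pairs, stands at ωB97M-V/def2-TZVP in 182, is turned round in none and is too close to call in 14; this pair is one of those counted.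

For a further pair of this class, what the gap is at M06-2X/def2-TZVP serves as the estimate at ωB97M-V/def2-TZVP, and 0.3 kcal/mol is what eight of ten keep within; the barriers themselves move at least twice as far: 1.2 kcal/mol in the median against 0.2 kcal/mol; none of these numbers says how accurate either level is.

This pair's own move of the gap, 0.2 kcal/mol, lies within the 0.3 kcal/mol of eight in ten; the pair's order, called at M06-2X/def2-TZVP, comes too close to call at ωB97M-V/def2-TZVP.

How often such an estimate holds was counted on some computed cases of the class; for further cases it may hold less often.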